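How high is the barrier of this step, and which number do I quote for it?

Let us start with the drawing: `COc1ccccc1[C:6]1=[CH:7][CH:3]=[CH:1][C@@H:8]1[SiH3:4]>>COc1ccccc1[C@@:6]1([SiH3:4])[CH:7]=[CH:3][CH:1]=[CH:8]1`. The ring has five atoms. On the left, C8 is a saturated carbon that bears the silyl group and one hydrogen. Its neighbour C6 carries a methoxyphenyl group and stands in the C6-C7 double bond. On the right, C6 bears both the silyl group and the methoxyphenyl group, and C8 keeps its hydrogen. The Si4-C8 bond breaks and the Si4-C6 bond forms, while C8-C1 and C7-C3 rise to double bonds and C6-C7 and C3-C1 drop to single bonds.

The step drawn here, read from left to right, is a [1,5]-sigmatropic shift of a silyl group around a cyclopentadiene ring.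

From the structures alone, one would expect the large, diffuse valence orbitals of silicon to bridge C8 and C6 comfortably. The forecaster reasoned that the approach to the substituted carbon C6 should raise the barrier slightly. It also expected the aryl conjugation to be partly lost at the saddle point. The forecaster concluded that the product should lie above the reactant, because the aryl ring would lose its conjugation with the diene and share C6 with the silyl group.

Now we can put numbers to this. Unless something else is named, an energy here is an electronic energy at ωB97M-V/def2-TZVP on geometries from B3LYP-D3(BJ)/def2-SVP in the gas phase, and a barrier is counted from the reactant at its lowest located minimum. The calculation gives an 11.0 kcal/mol barrier in electronic energy above the reactant at its lowest located minimum at ωB97M-V/def2-TZVP//B3LYP-D3(BJ)/def2-SVP in the gas phase. The blind forecast of 15.0 kcal/mol for the barrier in electronic energy above the reactant at its lowest located minimum at ωB97M-V/def2-TZVP//B3LYP-D3(BJ)/def2-SVP in the gas phase was 4.0 kcal/mol too high.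

That is the bare electronic energy, so let us go through the other kinds in turn. Zero-point energy is the vibrational energy that a molecule retains even in its lowest vibrational state. Including it leads to an 11.1 kcal/mol barrier in electronic energy with zero-point energy above the reactant at its lowest located minimum at ωB97M-V/def2-TZVP//B3LYP-D3(BJ)/def2-SVP in the gas phase. Enthalpy then brings a 10.4 kcal/mol barrier in enthalpy above the reactant at its lowest located minimum at ωB97M-V/def2-TZVP//B3LYP-D3(BJ)/def2-SVP in the gas phase. Moving on to free energy, we reach a 12.4 kcal/mol barrier in free energy (harmonic, 1 atm) above the reactant at its lowest located minimum at ωB97M-V/def2-TZVP//B3LYP-D3(BJ)/def2-SVP in the gas phase. Treating the low modes differently yields a 12.0 kcal/mol barrier in free energy (low modes after Grimme, 1 atm) above the reactant at its lowest located minimum at ωB97M-V/def2-TZVP//B3LYP-D3(BJ)/def2-SVP in the gas phase. The standard state is the remaining choice, and here we have a 12.4 kcal/mol barrier in free energy (harmonic, 1 M) above the reactant at its lowest located minimum at ωB97M-V/def2-TZVP//B3LYP-D3(BJ)/def2-SVP in the gas phase. With both choices made, we arrive at a 12.0 kcal/mol barrier in free energy (low modes after Grimme, 1 M) above the reactant at its lowest located minimum at ωB97M-V/def2-TZVP//B3LYP-D3(BJ)/def2-SVP in the gas phase.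

Now keep the geometries and change the method. The barrier in electronic energy above the reactant at its lowest located minimum in the gas phase, always with the saddle point and the minima on both sides as optimised at B3LYP-D3(BJ)/def2-SVP, comes to 13.8 kcal/mol at B3LYP-D3(BJ)/def2-SVP, 15.5 kcal/mol at B3LYP/6-31G(d), 11.0 kcal/mol at M06-2X/6-31G(d), 13.4 kcal/mol at ωB97X-D/def2-TZVP and 11.0 kcal/mol at ωB97M-V/def2-TZVP. Taking these values in turn, going from B3LYP-D3(BJ)/def2-SVP to B3LYP/6-31G(d)//B3LYP-D3(BJ)/def2-SVP, in electronic energy in the gas phase, raises the barrier, counted from the reactant at its lowest located minimum, by 1.7 kcal/mol. Next, going from B3LYP-D3(BJ)/def2-SVP to M06-2X/6-31G(d)//B3LYP-D3(BJ)/def2-SVP, in electronic energy in the gas phase, lowers the barrier, counted from the reactant at its lowest located minimum, by 2.8 kcal/mol. In the final comparison, going from B3LYP-D3(BJ)/def2-SVP to ωB97X-D/def2-TZVP//B3LYP-D3(BJ)/def2-SVP, in electronic energy in the gas phase, moves the barrier, counted from the reactant at its lowest located minimum, by 0.4 kcal/mol, which counts as about the same.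

The continuum models come at the end of this survey. Going from the gas phase to a conductor-like polarizable continuum model of acetonitrile at B3LYP-D3(BJ)/def2-SVP, in electronic energy, moves the barrier, counted from the reactant at its lowest located minimum, by 0.1 kcal/mol, which counts as about the same. Likewise, going from the gas phase to the SMD (solvation model based on density) continuum model of acetonitrile at B3LYP-D3(BJ)/def2-SVP, in electronic energy, moves the barrier, counted from the reactant at its lowest located minimum, by 0.1 kcal/mol, which counts as about the same. For the other solvent, going from the gas phase to a conductor-like polarizable continuum model of toluene at B3LYP-D3(BJ)/def2-SVP, in electronic energy, moves the barrier, counted from the reactant at its lowest located minimum, by 0.0 kcal/mol, which counts as about the same. Its second model adds this: going from the gas phase to the SMD (solvation model based on density) continuum model of toluene at B3LYP-D3(BJ)/def2-SVP, in electronic energy, moves the barrier, counted from the reactant at its lowest located minimum, by 0.0 kcal/mol, which counts as about the same.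

Where does the step lead?

The calculation finds a reaction energy in electronic energy between the minima at the two ends of the path at ωB97M-V/def2-TZVP//B3LYP-D3(BJ)/def2-SVP in the gas phase that comes to 5.4 kcal/mol. The step has a reaction energy in electronic energy between the separate, relaxed molecules of the two sides at ωB97M-V/def2-TZVP//B3LYP-D3(BJ)/def2-SVP in the gas phase that comes to 5.2 kcal/mol. It also shows a reaction energy in electronic energy between the minima at the two ends of the path at B3LYP-D3(BJ)/def2-SVP in the gas phase that comes to 7.6 kcal/mol. The blind forecast of 4.0 kcal/mol for the reaction energy in electronic energy between the separate, relaxed molecules of the two sides at ωB97M-V/def2-TZVP//B3LYP-D3(BJ)/def2-SVP in the gas phase was 1.2 kcal/mol too low, which counts as a hit.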